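What sits where in `C=C/[CH:7]=[N+:4](/C)[O-:8].COC[C:3]#[N:5]>>C=C[C@@H:7]1[N:4](C)[O:8][C:3](COC)=[N:5]1`: a vinyl group and one hydrogen on C7, a methyl group on N4, nothing further on O8, and a methoxymethyl group on C3, with N5 at the open end of the triple bond. The step drawn here, read from left to right, is a 1,3-dipolar cycloaddition of a nitrone to a nitrile.

Left-hand molecule: C7 carries a double bond to N4, N4 carries the positive formal charge and O8 the negative one, and the chain C7, N4, O8 is the dipole. The two vinyl carbons have no labels and stand unchanged in the product, still joined by their double bond and still attached to C7.

Right-hand molecule: C3 is bonded to N5 by the triple bond, and on its other side to a methylene carbon that leads through an ether oxygen to a methyl group. That oxygen has no label either and stays out of the changes.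

Two bonds form, C7-N5 and O8-C3, so C7 pairs with the nitrogen end of the triple bond and O8 with its carbon end. C7-N4 drops to a single bond. N5-C3 drops to a double bond. Between N4 and O8 a single bond is drawn on both sides. At the saddle point the reacting atoms form a ring of five atoms.

New in the product is the ring running C7, N4, O8, C3, N5 and back to C7, with both formal charges gone. C7 is now a stereocentre bearing hydrogen, the vinyl group, N4 and N5, and C3 bears the methoxymethyl group, O8 and the double bond to N5.

Barriers from the separated molecules, in electronic energy, in the gas phase, on geometries optimised at B3LYP-D3(BJ)/def2-SVP. This step's barrier is 11.3 kcal/mol at B3LYP-D3(BJ)/def2-SVP and 13.0 kcal/mol at ωB97M-V/def2-TZVP: it moves by +1.7 kcal/mol. For that change the class's median is +3.2 kcal/mol over 49 steps computed alike; eight of ten lie between +1.3 kcal/mol and +4.0 kcal/mol; this step lies inside that span. In eight of ten or more of these steps the class's median, added to the barrier at B3LYP-D3(BJ)/def2-SVP, gave the barrier at ωB97M-V/def2-TZVP to within 1.9 kcal/mol: on a next step of the class computed alike allow for that much. On this step itself 11.3 kcal/mol with the median added gives 14.5 kcal/mol, 1.5 kcal/mol from the 13.0 kcal/mol at ωB97M-V/def2-TZVP: within that allowance; taken as it is, the barrier at B3LYP-D3(BJ)/def2-SVP misses that at ωB97M-V/def2-TZVP by 1.7 kcal/mol; this step is one of the 49 steps counted.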